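The trifluoromethyl member: `C[C:2](=[O:9])[C@H:4](C(F)(F)F)[SiH:3](C)C>>C/[C:2]([O:9][SiH:3](C)C)=[CH:4]\C(F)(F)F`. The 2-pyridyl member: `C[C:2](=[O:9])[C@H:4](c1ccccn1)[SiH:3](C)C>>C/[C:2]([O:9][SiH:3](C)C)=[CH:4]\c1ccccn1`. The two reactions shown share their class: either one, taken from left to right as drawn, is a 1,3-shift of a silyl group from carbon to oxygen.

Single change between the two structures: the group on C4, a trifluoromethyl group in the trifluoromethyl member and a 2-pyridyl ring in the 2-pyridyl member. Everything else here goes for both members. Left-hand side: a ketone, with C2 doubly bonded to O9 and carrying a methyl group. Joined to C2 is C4, which bears one hydrogen, the varied group and Si3. Si3 is a silicon with two methyl groups and one hydrogen. Right-hand side: a silyl enol ether, with Si3 on O9 and a carbon-carbon double bond between C2 and C4. Bond changes, read off the drawings: Si3-O9 is the new bond, and Si3-C4 is lost. C2-O9 drops to a single bond, and C4-C2 rises to a double bond. Note to self on the varied group: it stands on C4 on both sides, directly on an atom whose bonds change. The atom attached to C4 is the carbon bearing the three fluorines in the trifluoromethyl member and the ring carbon next to the ring nitrogen in the 2-pyridyl member. Both the fluorines and that nitrogen lie two bonds out from C4.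

The reaction energies compared are electronic ones, from the single level B3LYP-D3(BJ)/def2-SVP; the four numbers rest on the structures optimised in the gas phase; a difference of 1.0 kcal/mol or less is too close to call; above that, the lower reaction energy is the more negative or less positive one; both reaction energies are defined alike: the difference between the reactant and the product, each at its lowest located minimum, with the left-hand side subtracted. In the gas phase the reaction energy of the trifluoromethyl member is -7.0 kcal/mol and that of the 2-pyridyl member -9.7 kcal/mol: a difference of 2.7 kcal/mol, and the 2-pyridyl member lies lower. Taken in a conductor-like polarizable continuum model of toluene, the reaction energy is -6.6 kcal/mol in the trifluoromethyl member's case and -9.0 kcal/mol in the 2-pyridyl member's; the difference comes to 2.4 kcal/mol, and the lower value belongs to the 2-pyridyl member. The 2-pyridyl member's reaction energy less the trifluoromethyl member's equals the energy of an exchange on paper, in which the 2-pyridyl member's reaction runs forwards and the trifluoromethyl member's backwards. From the gas phase to the conductor-like model of toluene, +0.4 kcal/mol is the shift of the trifluoromethyl member's reaction energy and +0.7 kcal/mol that of the 2-pyridyl member's; with its sign, the difference is -2.7 kcal/mol before and -2.4 kcal/mol after the change, 0.3 kcal/mol apart. The count for this class covers 196 pairs built from 185 reactions: one reaction energy shifts by 1.0 kcal/mol and a pair's difference by 0.2 kcal/mol (median sizes); in eight pairs out of ten the difference changes by 0.4 kcal/mol at most; ranking is possible in the gas phase for 145 pairs: in the conductor-like model of toluene the ranking comes out the same in 143, opposite in none, too close to call in 2; this pair was itself counted. In the case of one more pair from this class, carry the difference in the gas phase over unchanged; eight times out of ten the difference in the conductor-like model of toluene lies within 0.4 kcal/mol of that; in 143 of the 145 ranked pairs the lower member stays the same; for a single reaction energy the median shift is 1.0 kcal/mol, two times the difference's 0.2 kcal/mol or more; what is measured is the change of medium, not the error of the continuum model. Held against that rule, this pair's difference changes by 0.3 kcal/mol, within the rule's 0.4 kcal/mol; and the 2-pyridyl member keeps the lower reaction energy from the gas phase to the conductor-like model of toluene.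

How often such an estimate holds was counted on some computed cases of the class; for further cases it may hold less often.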